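What is the barrier of the step `COc1cccc([N@@+:8](C)([CH2:4][C:3]#[CH:9])[O-:1])c1>>COc1cccc([N:8](C)[O:1][CH:9]=[C:3]=[CH2:4])c1`, and on which choices does its quoted value depend?

The bond C9-O1 has to form and the bond C4-N8 has to break. In the reactant, N8 carries a methyl group, an aryl ring with a methoxy group meta to N8, the methylene carbon C4 and the oxygen O1. N8 bears a formal positive charge and O1 a formal negative one. C4 is joined to C3, and C3 is triple-bonded to the terminal carbon C9. In the drawn product both formal charges are gone, O1 still sits on N8, and the three carbons form an allenyl chain attached to O1 through C9. In the same step C3-C4 rises to a double bond and C9-C3 drops to a double bond. The step drawn here, read from left to right, is a [2,3] shift of propargylamine N-oxides to O-allenyl hydroxylamines.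

Three questions are open. How high does the saddle point lie? From which starting point is that height counted? How far does the number move with the level of theory and with the medium?

For the energies, what follows is electronic energy at ωB97M-V/def2-TZVP on geometries from B3LYP-D3(BJ)/def2-SVP in the gas phase, with each barrier counted from the reactant at its lowest located minimum, wherever nothing else is named. The step has a 22.2 kcal/mol barrier above the reactant at its lowest located minimum, in electronic energy at ωB97M-V/def2-TZVP//B3LYP-D3(BJ)/def2-SVP in the gas phase.

The reactant end of the path is a starting point of its own. From this zero the step has a 20.8 kcal/mol barrier above the minimum at the reactant end of the path, in electronic energy at ωB97M-V/def2-TZVP//B3LYP-D3(BJ)/def2-SVP in the gas phase.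

Now the level of theory, on unchanged structures. One set of structures, the saddle point and the minima on both sides as optimised at B3LYP-D3(BJ)/def2-SVP, gives a barrier in electronic energy above the reactant at its lowest located minimum in the gas phase of 12.3 kcal/mol at B3LYP-D3(BJ)/def2-SVP, 23.3 kcal/mol at M06-2X/6-311+G(d,p), 22.6 kcal/mol at M06-2X/6-31G(d), 17.0 kcal/mol at PBE0-D3(BJ)/def2-TZVP and 22.2 kcal/mol at ωB97M-V/def2-TZVP.

How far does each level stand from the one that produced the geometries? With B3LYP-D3(BJ)/def2-SVP as the reference, M06-2X/6-311+G(d,p)//B3LYP-D3(BJ)/def2-SVP gives a barrier, counted from the reactant at its lowest located minimum, that is 11.0 kcal/mol higher, in electronic energy in the gas phase. Likewise, with B3LYP-D3(BJ)/def2-SVP as the reference, M06-2X/6-31G(d)//B3LYP-D3(BJ)/def2-SVP gives a barrier, counted from the reactant at its lowest located minimum, that is 10.3 kcal/mol higher, in electronic energy in the gas phase. One comparison remains: with B3LYP-D3(BJ)/def2-SVP as the reference, PBE0-D3(BJ)/def2-TZVP//B3LYP-D3(BJ)/def2-SVP gives a barrier, counted from the reactant at its lowest located minimum, that is 4.7 kcal/mol higher, in electronic energy in the gas phase.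

What does a continuum medium do to the count? Going from the gas phase to a conductor-like polarizable continuum model of acetonitrile at B3LYP-D3(BJ)/def2-SVP, in electronic energy, raises the barrier, counted from the reactant at its lowest located minimum, by 2.2 kcal/mol. The companion model of that solvent comes next: going from the gas phase to the SMD (solvation model based on density) continuum model of acetonitrile at B3LYP-D3(BJ)/def2-SVP, in electronic energy, raises the barrier, counted from the reactant at its lowest located minimum, by 1.3 kcal/mol. A second solvent enters in the same two forms. Going from the gas phase to a conductor-like polarizable continuum model of toluene at B3LYP-D3(BJ)/def2-SVP, in electronic energy, raises the barrier, counted from the reactant at its lowest located minimum, by 1.3 kcal/mol. With its companion model, going from the gas phase to the SMD (solvation model based on density) continuum model of toluene at B3LYP-D3(BJ)/def2-SVP, in electronic energy, moves the barrier, counted from the reactant at its lowest located minimum, by 0.7 kcal/mol: the two values count as about the same.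

The step has a reaction energy that comes to -18.5 kcal/mol between the minima at the two ends of the path, in electronic energy at ωB97M-V/def2-TZVP//B3LYP-D3(BJ)/def2-SVP in the gas phase. The path shows a reaction energy that comes to -26.4 kcal/mol between the minima at the two ends of the path, in electronic energy at B3LYP-D3(BJ)/def2-SVP in the gas phase.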